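When this ring opens, how long is its breaking carbon-carbon bond at the saddle point, and what does the opening cost? The step as drawn is `CCOC(=O)[C@H:3]1[CH2:4][C:2](OC)=[N:9]1>>CCOC(=O)/[CH:3]=[N:9]\[C:2](OC)=[CH2:4]`.

As drawn, from left to right, this step is a four-electron ring opening of a 1-azetine.

The reactant is a four-membered ring. Reading around it, C3 carries the ethyl ester group, C4 is a methylene carbon, C2 carries the methoxy group, and N9 is joined to both C2 and C3. The product is an open chain running from C3 through N9 and C2 to C4. C4-C3 breaks. C2-N9 drops to a single bond, while N9-C3 and C4-C2 each rise to a double bond. Of the four ring bonds, then, one is lost and three stay in place with a new order. The ester group and the methoxy group both stand on reacting atoms, and neither is altered in the drawn change. The drawing names these changes and leaves their timing open.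

For the questions ahead, by bond order is meant the Wiberg bond order in the IAO basis, by charge the IAO charge, at B3LYP-D3(BJ)/def2-SVP. How far has C4-C3 come at the saddle point, and where do the other three bonds stand there?

The ring bond starts with C4-C3 at 1.57 Å at the reactant end of the path, and the optimised saddle point has C4-C3 at 2.19 Å at the transition state. C4-C3 stands at 51% of its change in bond order, which corresponds to a bond order of 0.50 for C4-C3. Around it, the calculation finds a bond order of 1.26 for C4-C2, a bond order of 1.35 for N9-C3 and a bond order of 1.44 for C2-N9. This is a central transition state, and the path has a single stage.

The breaking bond joins the methylene carbon to the ester-bearing carbon. How does the charge on these two atoms stand at each point? The computed values are -0.29 e on C4 at the reactant end of the path and -0.35 e on C4 at the transition state. At the other end of the bond stand -0.03 e on C3 at the reactant end of the path and 0.02 e on C3 at the transition state.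

What remains is the cost of the opening, and where the step ends. For these energies, barriers are counted from the reactant at its lowest located minimum; unless something else is named they are given in free energy (low modes after Grimme, 1 M), in the gas phase, at ωB97M-V/def2-TZVP//B3LYP-D3(BJ)/def2-SVP. The calculation gives the opening a 36.9 kcal/mol barrier in free energy (low modes after Grimme, 1 M) above the reactant at its lowest located minimum at ωB97M-V/def2-TZVP//B3LYP-D3(BJ)/def2-SVP in the gas phase. For the open chain, the step arrives at a reaction energy in free energy (low modes after Grimme, 1 M) between the separate, relaxed molecules of the two sides at ωB97M-V/def2-TZVP//B3LYP-D3(BJ)/def2-SVP in the gas phase that comes to 10.2 kcal/mol.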